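In `C[C:4]([O:1][C@@H:9](c1ccc(C#N)cc1)[CH:6]=[CH2:3])=[NH:5]>>C[C:4](=[O:1])[NH:5][CH2:3]/[CH:6]=[CH:9]\c1ccc(C#N)cc1`, N5-C3 has to form and O1-C9 has to break. The step drawn here, read from left to right, is a [3,3]-sigmatropic rearrangement of an allylic imidate to an amide (the Overman type). Both O1 and N5 are bonded to C4, which also carries the methyl group. The chain of C3, C6 and C9 is bonded to O1 through C9, and C9 also bears the benzene ring with its cyano group. Four further bonds are redrawn in the same step: C4-O1 rises to a double bond, N5-C4 drops to a single bond, C9-C6 rises to a double bond and C6-C3 drops to a single bond. In the calculation, the six atoms O1, C4, N5, C3, C6 and C9 form a ring at the saddle point, in the chair shape.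

How high does that saddle point lie above the reactant? And what becomes of this height as one kind of energy gives way to the next? What follows is electronic energy at ωB97M-V/def2-TZVP on geometries from B3LYP-D3(BJ)/def2-SVP in the gas phase, with each barrier counted from the reactant at its lowest located minimum, wherever nothing else is named. The bare electronic energy gives a barrier that comes to 42.2 kcal/mol in electronic energy above the reactant at its lowest located minimum at ωB97M-V/def2-TZVP//B3LYP-D3(BJ)/def2-SVP in the gas phase. Zero-point energy comes in next, and the step then has a barrier that comes to 41.2 kcal/mol in electronic energy with zero-point energy above the reactant at its lowest located minimum at ωB97M-V/def2-TZVP//B3LYP-D3(BJ)/def2-SVP in the gas phase. The enthalpy of activation is the enthalpy of the transition state minus that of the reactant, with the thermal terms of both included at constant pressure. For this saddle point, the calculation arrives at a barrier that comes to 40.8 kcal/mol in enthalpy above the reactant at its lowest located minimum at ωB97M-V/def2-TZVP//B3LYP-D3(BJ)/def2-SVP in the gas phase. At B3LYP-D3(BJ)/def2-SVP in the gas phase, enthalpy in place of electronic energy lowers the barrier, counted from the reactant at its lowest located minimum, by 1.4 kcal/mol. Free energy is the next kind, and the harmonic treatment brings a barrier that comes to 42.6 kcal/mol in free energy (harmonic, 1 atm) above the reactant at its lowest located minimum at ωB97M-V/def2-TZVP//B3LYP-D3(BJ)/def2-SVP in the gas phase. A separate treatment of the low modes brings a barrier that comes to 42.0 kcal/mol in free energy (low modes after Grimme, 1 atm) above the reactant at its lowest located minimum at ωB97M-V/def2-TZVP//B3LYP-D3(BJ)/def2-SVP in the gas phase. The last choice is the standard state. With the harmonic treatment, the other standard state gives a barrier that comes to 42.6 kcal/mol in free energy (harmonic, 1 M) above the reactant at its lowest located minimum at ωB97M-V/def2-TZVP//B3LYP-D3(BJ)/def2-SVP in the gas phase. With the low modes treated separately, it gives a barrier that comes to 42.0 kcal/mol in free energy (low modes after Grimme, 1 M) above the reactant at its lowest located minimum at ωB97M-V/def2-TZVP//B3LYP-D3(BJ)/def2-SVP in the gas phase.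

The step leads on to the amide. It has a reaction energy of -29.1 kcal/mol in electronic energy between the minima at the two ends of the path at ωB97M-V/def2-TZVP//B3LYP-D3(BJ)/def2-SVP in the gas phase. It also has a reaction energy of -32.3 kcal/mol in electronic energy between the minima at the two ends of the path at B3LYP-D3(BJ)/def2-SVP in the gas phase.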